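How far does the barrier of `CCC/C(C)=[C:7]1/[CH2:6][C:4](=O)[O:3]1>>CCCC(C)=[C:7]=[CH2:6].O=[C:4]=[O:3]` depend on the kind of calculation behind it, and what do I allow for on a next step of this class?

Two bonds have to break, C6-C4 and O3-C7, and no link between atoms that stand apart in the reactant has to be made. As drawn, from left to right, this step is a loss of carbon dioxide from a 4-alkylidene beta-lactone to an allene. The reactant is built on a four-membered ring: O3 is joined to C4 and C7, and C6 is joined to C4 and C7. C4 is the carbonyl carbon of the lactone, with a second oxygen double-bonded to it outside the ring. C6 is a methylene group with two hydrogens. C7 has a double bond pointing out of the ring to a carbon that bears a methyl group and a propyl group. The two products are new molecules. C6-C7 rises to a double bond, and C7 now stands between two double bonds, with C6 as the methylene end of the allene. C4-O3 rises to a double bond, and C4 now bears two doubly bonded oxygens in carbon dioxide.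

Barriers from the reactant at its lowest located minimum, in electronic energy, in the gas phase, on geometries optimised at B3LYP-D3(BJ)/def2-SVP. -1.2 kcal/mol: by so much this step's barrier moves from B3LYP/def2-SVP, 45.6 kcal/mol, to B3LYP-D3(BJ)/def2-SVP, 44.4 kcal/mol. Among the 60 steps of its class computed alike the median move is -0.8 kcal/mol; between -1.4 kcal/mol and -0.4 kcal/mol lie eight of ten: this step lies inside that span. The barrier at B3LYP-D3(BJ)/def2-SVP of a next step computed alike is estimated by its barrier at B3LYP/def2-SVP with the class's median added, give or take 0.6 kcal/mol: the sum lay that near in eight of ten or more of the steps counted. This step's own two misses: 1.2 kcal/mol with nothing added, 0.4 kcal/mol with the median added (44.8 kcal/mol against 44.4 kcal/mol); the second is within the allowance. This step is itself among the 60 steps counted.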